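`C/[N:9]=[CH:3]/[CH:2]=[C:6](/C=O)[CH3:8]>>C[NH:9]/[CH:3]=[CH:2]\[C:6](C=O)=[CH2:8]`

`C/[N:9]=[CH:3]/[CH:2]=[C:6](/c1cccc([N+](=O)[O-])c1)[CH3:8]>>C[NH:9]/[CH:3]=[CH:2]\[C:6](c1cccc([N+](=O)[O-])c1)=[CH2:8]`

As drawn, from left to right, either reaction is a [1,5] sigmatropic shift of hydrogen from a methyl group, cis to the imine carbon and facing the lone pair of nitrogen, to the nitrogen of a 1-azadiene, giving a dienamine.

The formyl member and the 3-nitrophenyl member share one chain of reacting atoms and one set of bond changes. Each reactant is an open chain in which N9, bearing a methyl group, is double-bonded to C3, C3 is single-bonded to C2, and C2 is double-bonded to C6. C6 also carries the methyl carbon C8, and H8 is one of the hydrogens on C8. In both reactions H8-N9 forms and H8-C8 breaks. In the same step C3-N9 drops to a single bond, C2-C3 rises to a double bond, C6-C2 drops to a single bond, and C8-C6 rises to a double bond.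

The two members differ in one group. In the formyl member it is a formyl group, attached through its carbonyl carbon. In the 3-nitrophenyl member it is a six-membered benzene ring, attached through one ring carbon and bearing a nitro group meta to that carbon. The group stands on C6, which is bonded directly to C8, the carbon that gives up H8. N9, the atom that receives H8, lies three bonds from C6 along the chain. Each product is a dienamine, with N9 an amine nitrogen bearing H8 and its methyl group, C8 a methylene end, and the formyl or 3-nitrophenyl group on C6 as in the reactant.

A gap is called only where it is larger than 1.0 kcal/mol; electronic energy and the level B3LYP-D3(BJ)/def2-SVP apply to every barrier here; one set of geometries, from the gas phase, serves both media; either member's barrier starts from the reactant at its lowest located minimum.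

In the gas phase the calculation gives 27.5 kcal/mol for the formyl member and 24.2 kcal/mol for the 3-nitrophenyl member: the two lie 3.3 kcal/mol apart, and the 3-nitrophenyl member has the lower barrier.

The barriers in a conductor-like polarizable continuum model of acetonitrile are 27.3 kcal/mol for the formyl member and 24.7 kcal/mol for the 3-nitrophenyl member, a gap of 2.6 kcal/mol with the 3-nitrophenyl member as the lower.

With the change of medium the formyl member's barrier moves by -0.2 kcal/mol and the 3-nitrophenyl member's by +0.5 kcal/mol; the gap between the two, counted as the 3-nitrophenyl member's barrier less the formyl member's, changes from -3.3 kcal/mol to -2.6 kcal/mol, by 0.7 kcal/mol.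

Taking the counted pairs of the class together, 163 pairs of 135 reactions, the sizes of the moves have these medians: 0.5 kcal/mol for a barrier, 0.4 kcal/mol for a gap; for eight of ten gaps the move is 1.0 kcal/mol or less; 91 of the pairs have a gap that is called in the gas phase: in the conductor-like model of acetonitrile the order is kept in 85 of these, turned round in none and too close to call in 6; this pair is among those counted.

Should a further pair of this class come up, take the gap in the gas phase as the estimate of the gap in the conductor-like model of acetonitrile, usually to within 1.0 kcal/mol; the barriers themselves move somewhat further: 0.5 kcal/mol in the median against 0.4 kcal/mol, less than twice as far; the 1.0 kcal/mol comes from the spread of the gaps' moves and says nothing of the error of the continuum model.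

Here the gap moves by 0.7 kcal/mol, which is within the allowance of 1.0 kcal/mol; the pair's order holds: the 3-nitrophenyl member has the lower barrier in the gas phase and in the conductor-like model of acetonitrile.

How often such an estimate holds was counted on some computed cases of the class; for further cases it may hold less often.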